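`C[C:6](C)(C(=O)C(F)(F)F)[C:4](=O)[N:2]=[N+:7]=[N-:8]`

Three bonds have to be made or broken, C6-N2, C6-C4 and N2-N7, in this reaction: `C[C:6](C)(C(=O)C(F)(F)F)[C:4](=O)[N:2]=[N+:7]=[N-:8]>>C[C:6](C)(C(=O)C(F)(F)F)[N:2]=[C:4]=O.[N:7]#[N:8]`. As drawn, from left to right, this step is a Curtius rearrangement. What do you start from? The reactant is an acyl azide. C4 is a carbonyl carbon bonded to C6 and to N2, and the chain of N2, N7 and N8 is the azide group, with a formal positive charge on N7 and a formal negative charge on N8. C6 carries two methyl groups and a second carbonyl group, and that carbonyl carbon bears a trifluoromethyl group. What do you end with? Two molecules: an isocyanate and dinitrogen. Which bond is new? C6-N2 forms, and C6-C4 breaks, so C6 passes from C4 to N2. What is gone at the other end of the chain? N2-N7 breaks, and N7 and N8 leave as dinitrogen, triply bonded to each other. And C4? C4-N2 rises to a double bond, and in the isocyanate C4 stands between N2 and its oxygen, doubly bonded to both. Neither product carries a formal charge. The energies are electronic, in the gas phase; the geometries come from B3LYP-D3(BJ)/def2-SVP and stay the same at both levels; by reaction energy is meant the difference between the separate, relaxed molecules of the two sides. This step's reaction energy is -44.2 kcal/mol at B3LYP-D3(BJ)/def2-SVP and -53.8 kcal/mol at ωB97M-V/def2-TZVP, a shift of -9.6 kcal/mol. Among the 224 steps counted for this class, the shift has a median of -9.1 kcal/mol, eight of ten from -9.6 kcal/mol to -8.6 kcal/mol; this step, one of those counted, lies at the lower end of that span. For a further step in this class, the reaction energy at ωB97M-V/def2-TZVP is estimated as the one at B3LYP-D3(BJ)/def2-SVP less 9.1 kcal/mol, usually to within 0.5 kcal/mol, as far as that span reaches from the median; it is the shift's spread that the margin measures: how near either level comes to the true value is another matter. Worked on this step, -44.2 kcal/mol less 9.1 kcal/mol makes -53.3 kcal/mol; at ωB97M-V/def2-TZVP the calculation gives -53.8 kcal/mol; the difference, 0.5 kcal/mol, is inside the margin.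

How often such an estimate holds was counted on some computed cases of the class; for further cases it may hold less often.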